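`C[C:2]#[N+:3][C-:4](c1ccncc1)[CH:9]=[CH2:8]>>C[C:2]1=[N:3][C:4](c2ccncc2)=[CH:9][CH2:8]1`

`CO[C-:4]([CH:9]=[CH2:8])[N+:3]#[C:2]C>>CO[C:4]1=[CH:9][CH2:8][C:2](C)=[N:3]1`

Each of the two reactions drawn here, read from left to right, is a 1,5-electrocyclisation of a C-vinyl nitrile ylide.

The single change between the two structures is the group on C4: a pyridine ring, bound through a ring carbon, in the 4-pyridyl member, and a methoxy group, bound through its oxygen, in the methoxy member. The rest of each reactant is the same. A methyl group stands on C2, C2 is triply bonded to N3, and N3 is singly bonded to C4; N3 bears a formal positive charge and C4 a formal negative one. C4 also holds a vinyl group, with C9 attached to C4 and C8 as its terminal methylene carbon. These atoms make an open chain of five, C2, N3, C4, C9, C8, and its two ends join: the C2-C8 bond forms. No bond breaks. The C4-C9 bond rises to a double bond and the C9-C8 bond drops to a single bond. The varied group sits on the middle atom of the chain, one atom removed from each end of the new bond. Each product is a neutral five-membered ring with one nitrogen atom. In it, N3 is doubly bonded to C2, and C8 is a methylene carbon between C2 and C9.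

A barrier means, for both members, the height above the reactant at its lowest located minimum; the energies at both levels rest on the geometries optimised at B3LYP-D3(BJ)/def2-SVP; the kind of energy and the medium stay the same throughout: electronic energy, in the gas phase; gaps of 1.0 kcal/mol or less are left uncalled. The 4-pyridyl member's barrier stands at 11.8 kcal/mol and the methoxy member's at 10.1 kcal/mol at B3LYP-D3(BJ)/def2-SVP; the methoxy member's is the lower by 1.7 kcal/mol. At ωB97M-V/def2-TZVP one finds a barrier of 9.1 kcal/mol for the 4-pyridyl member and of 7.8 kcal/mol for the methoxy member: the methoxy member has the lower barrier, by 1.3 kcal/mol. From B3LYP-D3(BJ)/def2-SVP to ωB97M-V/def2-TZVP the 4-pyridyl member's barrier moves by -2.7 kcal/mol and the methoxy member's by -2.3 kcal/mol; taken as the methoxy member's barrier less the 4-pyridyl member's, the gap is -1.7 kcal/mol at B3LYP-D3(BJ)/def2-SVP and -1.3 kcal/mol at ωB97M-V/def2-TZVP, a move of 0.4 kcal/mol. With 112 pairs of 98 reactions of this class counted, a barrier's move has a median size of 2.3 kcal/mol, a gap's move one of 0.4 kcal/mol, and eight of ten gaps move by no more than 0.8 kcal/mol; the order that is called at B3LYP-D3(BJ)/def2-SVP, in 57 pairs, stands at ωB97M-V/def2-TZVP in 44, is turned round in none and is too close to call in 13; the count takes in this pair too. When a further pair of the class is taken up, carry the gap over from B3LYP-D3(BJ)/def2-SVP to ωB97M-V/def2-TZVP unchanged and allow 0.8 kcal/mol, which covers eight cases of ten; a single barrier is another matter: its median move, 2.3 kcal/mol, is at least twice the gap's, 0.4 kcal/mol; what is counted is what the change of level does to a pair's gap, not the error of either level. The gap of this pair moves by 0.4 kcal/mol, which lies within the 0.8 kcal/mol that covers eight cases of ten; the methoxy member has the lower barrier at B3LYP-D3(BJ)/def2-SVP and at ωB97M-V/def2-TZVP alike: the order holds.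

How often such an estimate holds was counted on some computed cases of the class; for further cases it may hold less often.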